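Reading the drawing outward from the reacting atoms, `Fc1cc(F)cc([C:6]#[N+:7][N-:5][C:3](c2ccccc2)=[O:4])c1>>Fc1cc(F)cc(-[c:6]2[o:4][c:3](-c3ccccc3)[n:5][n:7]2)c1`, C6 carries a phenyl ring with two fluorines, both meta to C6, and C3 carries a plain phenyl ring. These two rings stand at the two ends of one open chain. The starting material is that single molecule, and the whole change happens inside it, with no second reagent. C6 is triple-bonded to N7, which bears the formal plus charge. N7 is joined to N5, which bears the formal minus charge and stands next to the carbonyl carbon C3. O4 is the carbonyl oxygen on C3. In the reaction O4 closes onto C6, and C6-O4 forms as the new bond. In the same step, C3-O4 drops to a single bond, N5-C3 rises to a double bond, and C6-N7 drops from a triple to a double bond. The product is a neutral molecule with both formal charges gone, and it holds one new ring of five atoms: two carbons, two nitrogens and one oxygen. In that ring, C6 now bears O4 and N7 beside its difluorophenyl group, and C3 bears O4 and N5 beside its phenyl group.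

For this reaction's class there is a card (the numbers of one class's reactions, counted together), made from 36 reactions that we computed ourselves; as drawn, each is a ring closure of an N-acyl nitrile imine to a 1,3,4-oxadiazole; they all start from a nitrile imine with a carbon-bound group on the nitrile carbon and an acyl, methoxycarbonyl, dimethylcarbamoyl or (methylthio)carbonyl group on the end nitrogen. The level is ωB97M-V/def2-TZVP//B3LYP-D3(BJ)/def2-SVP in the gas phase, the energies are electronic, and a barrier counts from the minimum at the reactant end of the path. The card's median barrier is 5.1 kcal/mol, and eight of ten of its barriers lie between 4.8 kcal/mol and 5.7 kcal/mol. Tried on its own members, each left out in turn, the median of the others misses the calculated barrier by 0.4 kcal/mol on the mean; 100% of these estimates lie within two kcal/mol. The estimate for this reaction is 5.1 kcal/mol: the median of the members beside it. The calculation on this reaction itself puts the barrier at 4.9 kcal/mol. Among the card's barriers this one lies at the lower edge of the span that holds eight of ten, within 0.1 kcal/mol of that end. The estimate stands 0.2 kcal/mol too high, which is smaller than the 0.4 kcal/mol that the card errs by on the mean. At the saddle point, C6-O4 spans 2.28 Å to 2.31 Å over the card's middle eight tenths, is estimated at 2.30 Å and calculated at 2.31 Å.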